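Question: which bonds change when a nitrile ylide adds across the double bond of cyclopropene, and how high is the barrier of that step?

One reactant is `CC(C)(C)[C:2]#[N+:7][CH2-:1]`. A tert-butyl group stands on C2, so C2 bears no hydrogen, and the central carbon of that group is its only carbon neighbour. C2 is triple-bonded to N7, which carries the formal positive charge. N7 is single-bonded to C1, a methylene end with the formal negative charge. The chain C2, N7, C1 therefore has three atoms, and both of its ends are carbons. The other reactant is `C1[CH:3]=[CH:9]1`, a ring of three carbons. C3 and C9 are its two alkene carbons, each with one hydrogen, and the third ring atom is a methylene carbon bonded to both. No substituent stands on C3 or C9.

The product as drawn is `CC(C)(C)[C:2]1=[N:7][CH2:1][C@H:9]2C[C@@H:3]12`. Setting the two sides against each other answers the question on the bonds. C2 is now bonded to C3, and C1 is now bonded to C9, so each end of the chain and each alkene carbon receives one new bond. C2-C3 and C1-C9 are these new bonds, and C3-C9 drops to a single bond. The product has a five-membered ring with one nitrogen, fused to a three-membered ring of carbons. C2 keeps the tert-butyl group and is double-bonded to N7 as drawn. C1 is a methylene group between N7 and C9. The formal charges of the ylide are gone from the drawing. The two new bonds belong to the same step, and what remains is the height of its barrier.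

Each number in a solvent rests on single points at the gas-phase geometries, in electronic energy at B3LYP-D3(BJ)/def2-SVP, and is set against the gas phase; the barrier is counted from the complex of the two partners; up to 0.5 kcal/mol counts as about the same. The calculation gives this addition a barrier of 3.0 kcal/mol in the gas phase. In the conductor-like model acetonitrile raises the barrier by 0.4 kcal/mol and toluene raises it by 0.2 kcal/mol: both count as about the same as in the gas phase. In SMD acetonitrile raises the barrier by 0.6 kcal/mol and toluene raises it by 0.4 kcal/mol: the second counts as about the same as in the gas phase. For each solvent the two continuum models, the conductor-like one and SMD, give barriers within 0.5 kcal/mol of each other. By charge is meant the IAO charge. The labelled atoms are C1, the methylene end; N7, the nitrogen; C2, the carbon with the tert-butyl group; and C3 and C9, the alkene carbons of the ring, and at them C2-C3 and C1-C9 form while C3-C9 drops to a single bond. At the transition state the labelled atoms bear about as much charge, signs aside, as at the reactant end of the path. Take 100 steps computed alike whose labelled atoms bear about as much charge, signs aside, at the transition state: acetonitrile in the conductor-like model lowers the barrier in 51 of them, leaves it about the same in 33 and raises it in 16; this step is among the 33 with about the same barrier; in SMD acetonitrile raises this step's barrier.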